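How high is the barrier for this lactone to lose carbon dioxide, and which number do I quote?

Look at the drawing: `C[C@:1]1(c2ccccc2Cl)[CH2:3][C:2](=O)[O:4]1>>C[C:1](c1ccccc1Cl)=[CH2:3].O=[C:2]=[O:4]`. C1 carries a methyl group and an ortho-chlorophenyl group, and in the ring it is bonded to O4 and C3. C2 is the carbonyl carbon, lying between C3 and O4. The lactone has a four-membered ring. C3-C2 and C1-O4 break, while C3-C1 rises to a double bond and O4-C2 rises to a double bond.

The step drawn here, read from left to right, is a loss of carbon dioxide from a beta-lactone ([2+2] cycloreversion to an alkene).

From these structures the forecaster reasoned that the methyl and aryl groups on C1 would stabilise positive character developing at that centre. The forecaster expected the ortho-chlorophenyl group to help less than a plain aryl group, but it still expected a barrier below that of a bare four-membered lactone. The forecaster reasoned that two sigma bonds must be stretched in the ring, and it expected that cost to keep the climb considerable. For the other end of the step, the forecaster expected a clearly exothermic reaction. The forecaster reasoned that opening the ring, forming stable carbon dioxide and gaining a conjugated alkene would all release energy.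

Now to the height itself: what follows is electronic energy at ωB97M-V/def2-TZVP on geometries from B3LYP-D3(BJ)/def2-SVP in the gas phase wherever nothing else is named, with each barrier counted from the reactant at its lowest located minimum. The calculation finds a 40.9 kcal/mol barrier in electronic energy above the reactant at its lowest located minimum at ωB97M-V/def2-TZVP//B3LYP-D3(BJ)/def2-SVP in the gas phase. The blind forecast of 33.0 kcal/mol for the barrier in electronic energy above the reactant at its lowest located minimum at ωB97M-V/def2-TZVP//B3LYP-D3(BJ)/def2-SVP in the gas phase came out 7.9 kcal/mol too low.

That is one number for this saddle point, and other kinds of energy give others. The next rung is a 38.3 kcal/mol barrier in electronic energy with zero-point energy above the reactant at its lowest located minimum at ωB97M-V/def2-TZVP//B3LYP-D3(BJ)/def2-SVP in the gas phase. The rung after it is a 38.7 kcal/mol barrier in enthalpy above the reactant at its lowest located minimum at ωB97M-V/def2-TZVP//B3LYP-D3(BJ)/def2-SVP in the gas phase. Then stands a 37.2 kcal/mol barrier in free energy (harmonic, 1 atm) above the reactant at its lowest located minimum at ωB97M-V/def2-TZVP//B3LYP-D3(BJ)/def2-SVP in the gas phase.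

The treatment of low modes after Grimme gives each vibration an entropy between that of a harmonic oscillator and that of a free rotor, the softer the vibration the closer to the rotor, while zero-point energy and enthalpy stay harmonic. That treatment gives a 37.6 kcal/mol barrier in free energy (low modes after Grimme, 1 atm) above the reactant at its lowest located minimum at ωB97M-V/def2-TZVP//B3LYP-D3(BJ)/def2-SVP in the gas phase. The standard state is the last thing to vary here. With it changed, the saddle point carries a 37.6 kcal/mol barrier in free energy (low modes after Grimme, 1 M) above the reactant at its lowest located minimum at ωB97M-V/def2-TZVP//B3LYP-D3(BJ)/def2-SVP in the gas phase.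

The starting point of the count is a choice as well. Taken from the path itself, the calculation has a 40.9 kcal/mol barrier in electronic energy above the minimum at the reactant end of the path at ωB97M-V/def2-TZVP//B3LYP-D3(BJ)/def2-SVP in the gas phase.

The last question is where the step leads. The calculation places a -7.6 kcal/mol reaction energy in electronic energy between the minima at the two ends of the path at ωB97M-V/def2-TZVP//B3LYP-D3(BJ)/def2-SVP in the gas phase. Beside it stands a -9.5 kcal/mol reaction energy in electronic energy between the minima at the two ends of the path at B3LYP-D3(BJ)/def2-SVP in the gas phase. The third figure is a -5.4 kcal/mol reaction energy in electronic energy between the separate, relaxed molecules of the two sides at ωB97M-V/def2-TZVP//B3LYP-D3(BJ)/def2-SVP in the gas phase. The blind forecast of -18.0 kcal/mol for the reaction energy in electronic energy between the separate, relaxed molecules of the two sides at ωB97M-V/def2-TZVP//B3LYP-D3(BJ)/def2-SVP in the gas phase came out 12.6 kcal/mol too low.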